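Which bonds have to be made and broken in this step, `C[C:4](C)([CH3:9])[N+:5](C)(C)[O-:7]>>C[C:4](C)=[CH2:9].C[N:5](C)[OH:7]`?

The step drawn here, read from left to right, is a Cope elimination. One bond has to be made, H9-O7, and two have to be broken, H9-C9 and C4-N5. The starting molecule is an amine oxide: N5 carries a formal positive charge and four substituents, namely two methyl groups, O7 and C4, while O7 carries a formal negative charge and no hydrogen. C4 bears N5, C9 and two further methyl groups, and H9 is one of the three hydrogens on C9. With H9 gone, C9 is a methylene end, and C9-C4 rises to a double bond, giving isobutene. The other product is N,N-dimethylhydroxylamine: N5 is neutral, with its two methyl groups and O7, and O7 now bears the former H9.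

A barrier is counted from the reactant at its lowest located minimum; the barriers told here are electronic energies, all at B3LYP-D3(BJ)/def2-SVP; nothing was optimised in a solvent model: the gas-phase geometries are kept, and the energy in such a model is computed on them as they are. This step's barrier is 16.8 kcal/mol in the gas phase and 19.1 kcal/mol in a conductor-like polarizable continuum model of toluene, a shift of +2.3 kcal/mol with the change of medium. Looking at all 73 counted steps of this class, a median shift of +2.4 kcal/mol is found, and a span of +1.4 kcal/mol to +3.0 kcal/mol for eight of ten; this step, itself counted, lies within that span. For a further step that belongs to this class, to get the barrier in the conductor-like model of toluene, add 2.4 kcal/mol to the one in the gas phase; the margin that goes with the estimate is 1.0 kcal/mol (so far does the span reach from its median); such a margin leaves the continuum model's own error aside. Worked through for this step, 16.8 kcal/mol plus 2.4 kcal/mol equals 19.2 kcal/mol, beside 19.1 kcal/mol computed in the conductor-like model of toluene; the gap, 0.1 kcal/mol, lies inside the margin; the barrier in the gas phase, left as it is, lies 2.3 kcal/mol from the value computed in the conductor-like model of toluene. This step's gas-phase barrier is better taken from ωB97M-V/def2-TZVP, which on the same geometries gives 27.1 kcal/mol.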